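Reading `C[Si](C)(C)C[C:6]1=[CH:2][CH2:3][C:1](=[O:7])[C@@H:9]1C>>C[Si](C)(C)C/[C:6](=[CH:9]/C)[CH:2]=[CH2:3].[C-:1]#[O+:7]`, the groups around the reacting atoms are these: the ketone carbon C1 bears O7 and has C9 on one side and C3, a ring methylene, on the other; C9 carries a methyl group and one hydrogen; C6, next to C9, carries a trimethylsilylmethyl group and is double-bonded to C2, which has one hydrogen. The step drawn here, read from left to right, is a cheletropic loss of carbon monoxide from a cyclic ketone to a diene. The reactant `C[C@H:9]1[C:1](=[O:7])[CH2:3][CH:2]=[C:6]1C[Si](C)(C)C` is a five-membered ring ketone, and C9 is its one stereocentre as drawn. Now the bonds. C9-C1 and C3-C1 break, and C1 leaves with O7 as carbon monoxide, `[C-:1]#[O+:7]`, drawn with a formal negative charge on C1 and a formal positive charge on O7. C1-O7 is drawn double in the ketone and triple in carbon monoxide. C9-C6 rises to a double bond, C2-C3 rises to a double bond, and C6-C2 drops to a single bond. In the open-chain diene `[CH2:3]=[CH:2]/[C:6](=[CH:9]\C)C[Si](C)(C)C`, the atoms of the diene run C3, C2, C6, C9, with C3 as a methylene end. Barriers are heights above the reactant at its lowest located minimum; nothing was optimised in a solvent model: the gas-phase geometries are kept, and the energy in such a model is computed on them as they are; the barriers told here are electronic energies, all at B3LYP-D3(BJ)/def2-SVP. This step has a barrier of 57.0 kcal/mol in the gas phase and one of 59.1 kcal/mol in a conductor-like polarizable continuum model of acetonitrile: a change of +2.1 kcal/mol. With 453 steps of this class counted, the same change of medium shifts the barrier by +1.9 kcal/mol in the median, and by +1.0 kcal/mol to +2.4 kcal/mol in eight of ten; this step belongs to those counted and lies within that span. For a further step that belongs to this class, to get the barrier in the conductor-like model of acetonitrile, add 1.9 kcal/mol to the one in the gas phase, the margin being 0.9 kcal/mol, the span's greatest distance from the median; such a margin leaves the continuum model's own error aside. For the step at hand, 57.0 kcal/mol plus 1.9 kcal/mol gives 58.9 kcal/mol, and the calculation in the conductor-like model of acetonitrile has 59.1 kcal/mol; the gap, 0.2 kcal/mol, lies inside the margin; the barrier in the gas phase, left as it is, lies 2.1 kcal/mol from the value computed in the conductor-like model of acetonitrile.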